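A forecaster working blind had the structures of the reactants and the product, the bonds that change, the level, the medium and the question to answer; no number of the calculation was in its view. The step as drawn is `CN(C)C(=O)[CH:2]=[N+:3]=[N-:6].COC[C:7]#[CH:5]>>COC[C:7]1=[CH:5][C@H:2](C(=O)N(C)C)[N:3]=[N:6]1`. The step drawn here, read from left to right, is a 1,3-dipolar cycloaddition of a diazo compound to an alkyne. Partner A is `CN(C)C(=O)[CH:2]=[N+:3]=[N-:6]`, which bears C2, N3 and N6, and partner B is `[CH:5]#[C:7]COC`, which bears C5 and C7.

The drawings alone say a good deal. In partner A, C2 carries one hydrogen and the dimethylamide group, and the chain of C2, N3 and N6 ends in a nitrogen with a formal negative charge. In partner B, C5 is the terminal alkyne carbon with its hydrogen, and C7 carries the methoxymethyl group. Two bonds form, C2-C5 and N6-C7, and a five-membered ring closes on the atoms C2, N3, N6, C7 and C5. C2-N3 drops to a single bond. The product has a double bond between C5 and C7 and another between N3 and N6, and C2 ends as a ring carbon that still bears its hydrogen and the dimethylamide group.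

The forecaster reasoned that the amide group on C2 would leave the dipole somewhat electron-poor at carbon, and it judged the polarization of partner A to be moderate. The forecaster thought that the methoxymethyl group on C7 would be close to neutral, and it assumed that the alkyne would be nearly unactivated. The forecaster inferred a barrier for the step from these judgements. The forecaster expected C2-C5 to be the shorter of the two forming bonds at the transition state, because C5 should be open to approach and C2 should be the reactive end of a dipole stabilized by the amide. N6-C7 was expected to stay the longer of the pair, and both were thought to remain distant from their lengths in the product. The forecaster reasoned that the two new sigma bonds would make the step strongly exothermic, and it concluded that the transition state should be early.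

The calculation starts with the separated molecules. Which pair of frontier orbitals lies closest? Partner A has the HOMO of partner A at -6.5 eV at B3LYP-D3(BJ)/def2-SVP and the LUMO of partner A at -1.9 eV at B3LYP-D3(BJ)/def2-SVP. Partner B has the HOMO of partner B at -7.4 eV at B3LYP-D3(BJ)/def2-SVP and the LUMO of partner B at 0.6 eV at B3LYP-D3(BJ)/def2-SVP. The gap from the HOMO of partner A to the LUMO of partner B at B3LYP-D3(BJ)/def2-SVP, 7.1 eV, is larger than the gap from the HOMO of partner B to the LUMO of partner A at B3LYP-D3(BJ)/def2-SVP, 5.4 eV.

The saddle point comes next. The optimised structure has a single imaginary frequency of 458i cm-1, and the path runs in one stage. At the transition state the reacting atoms form a ring of five atoms, and the carbonyl group on C2 is s-trans. Of the stretching of the two forming bonds in the imaginary mode, C2-C5 makes up 64%.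

How high is the climb? Unless something else is named, barriers are counted from the separated molecules and given in electronic energy, in the gas phase, at ωB97M-V/def2-TZVP//B3LYP-D3(BJ)/def2-SVP. On the cost of deformation, the electronic distortion energy of partner A at B3LYP-D3(BJ)/def2-SVP in the gas phase, 21.1 kcal/mol, is larger than that of partner B, 8.3 kcal/mol. Opposite the deformation stands an electronic interaction energy of -15.4 kcal/mol between the two distorted partners at the transition state at B3LYP-D3(BJ)/def2-SVP in the gas phase. The 21.1 kcal/mol of electronic energy to distort partner A, the 8.3 kcal/mol of electronic energy to distort partner B and the electronic interaction energy of -15.4 kcal/mol between them add up to the barrier of 14.0 kcal/mol in electronic energy above the separated molecules at B3LYP-D3(BJ)/def2-SVP in the gas phase. The reference climb is a barrier of 18.8 kcal/mol at ωB97M-V/def2-TZVP//B3LYP-D3(BJ)/def2-SVP in the gas phase, in electronic energy, above the separated molecules. The blind forecast of 17.0 kcal/mol for the barrier in electronic energy above the separated molecules at ωB97M-V/def2-TZVP//B3LYP-D3(BJ)/def2-SVP in the gas phase lies 1.8 kcal/mol under the calculated value and counts as a hit. Beyond the saddle point lies a -51.9 kcal/mol reaction energy at ωB97M-V/def2-TZVP//B3LYP-D3(BJ)/def2-SVP in the gas phase, in electronic energy, between the separate, relaxed molecules of the two sides.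

How far apart do the reacting atoms stand at the saddle point? The computed geometry has a C2-C5 distance of 2.19 Å at the transition state. The forecast of 2.25 Å for C2-C5 is 0.06 Å longer than the calculated value and counts as a hit. The other forming bond stands at an N6-C7 distance of 2.35 Å. The forecast of 2.45 Å for N6-C7 is 0.10 Å longer than the calculated value and counts as a hit. Ring closure ends with a C2-C5 distance of 1.49 Å at the product end of the path and an N6-C7 distance of 1.43 Å.

By bond order is meant the Wiberg bond order in the IAO basis, by charge the IAO charge, at B3LYP-D3(BJ)/def2-SVP. The forming bonds carry a C2-C5 bond order of 0.33 at the transition state and an N6-C7 bond order of 0.25. Other ring bonds show a C2-N3 bond order of 1.28, a C5-C7 bond order of 2.53 and an N3-N6 bond order of 2.29. C2-C5 has covered 31% of the way to its product bond order, and N6-C7 has covered 22% of the way to its product bond order. The two forming bonds have made 27% of their change in bond order on average. The blind forecast that the transition state would be early holds: the saddle point is early.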